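The diene `[CH2:1]=[CH:9]/[CH:7]=[CH:6]/OC` carries a methoxy group on C6, one end of its four-carbon chain; the other end, C1, is a plain methylene. In the alkene `[CH2:3]=[C:8](C)[N+](=O)[O-]` the carbon C8 bears both a methyl and a nitro group, and C3 is a methylene end.

What must change? C1-C8 forms and C6-C3 forms, so a cyclohexene closes. C1-C9, C7-C6 and C8-C3 each drop to a single bond. C9-C7 rises to a double bond. At the saddle point the reacting atoms make a ring of six atoms, in the endo shape.

How high would one place the climb from the structures alone? The forecaster reasoned that the methoxy group pushes electrons into the diene and that the nitro group pulls them out of the alkene. It reasoned that this pairing should ease the step. The forecaster thought that the methyl group on C8 and the quaternary carbon being made there would take back part of that help. For the reaction energy it reasoned that two pi bonds traded for two sigma bonds should release a lot of energy, and it expected the lost conjugation of the diene and the quaternary carbon to trim that release.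

A convention is needed now: barriers are counted from the separated molecules; unless something else is named they are given in electronic energy, in the gas phase, at ωB97M-V/def2-TZVP//B3LYP-D3(BJ)/def2-SVP. The saddle point then stands as an 18.5 kcal/mol barrier in electronic energy above the separated molecules at ωB97M-V/def2-TZVP//B3LYP-D3(BJ)/def2-SVP in the gas phase. On the height of the step: the blind forecast of 14.0 kcal/mol for the barrier in electronic energy above the separated molecules at ωB97M-V/def2-TZVP//B3LYP-D3(BJ)/def2-SVP in the gas phase was 4.5 kcal/mol too low.

What does ring closure return? The calculation finds a reaction energy in electronic energy between the separate, relaxed molecules of the two sides at ωB97M-V/def2-TZVP//B3LYP-D3(BJ)/def2-SVP in the gas phase that comes to -44.1 kcal/mol. The blind forecast of -38.0 kcal/mol for the reaction energy in electronic energy between the separate, relaxed molecules of the two sides at ωB97M-V/def2-TZVP//B3LYP-D3(BJ)/def2-SVP in the gas phase was 6.1 kcal/mol too high.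

What happens as the kind of energy is changed? With vibrations in their ground state, going from electronic energy to electronic energy with zero-point energy at B3LYP-D3(BJ)/def2-SVP in the gas phase raises the barrier, counted from the separated molecules, by 1.9 kcal/mol. For the thermal step, going from electronic energy to enthalpy at B3LYP-D3(BJ)/def2-SVP in the gas phase moves the barrier, counted from the separated molecules, by 0.9 kcal/mol, which counts as about the same. Next, going from electronic energy to free energy (harmonic, 1 atm) at B3LYP-D3(BJ)/def2-SVP in the gas phase raises the barrier, counted from the separated molecules, by 15.8 kcal/mol.

How are soft vibrations handled? In the treatment after Grimme each vibration's entropy lies between that of a harmonic oscillator and that of a free rotor, closer to the rotor the softer the vibration, while zero-point energy and enthalpy stay harmonic. With it the same saddle point appears as a 34.5 kcal/mol barrier in free energy (low modes after Grimme, 1 atm) above the separated molecules at ωB97M-V/def2-TZVP//B3LYP-D3(BJ)/def2-SVP in the gas phase. At the other standard state it is a 32.6 kcal/mol barrier in free energy (low modes after Grimme, 1 M) above the separated molecules at ωB97M-V/def2-TZVP//B3LYP-D3(BJ)/def2-SVP in the gas phase.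

From where else can one count? The two partners form a complex, and from there the optimised path has a 22.0 kcal/mol barrier in electronic energy above the complex of the two partners at ωB97M-V/def2-TZVP//B3LYP-D3(BJ)/def2-SVP in the gas phase.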